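Two bonds have to be made in `Cl[C:2]#[N+:1][N-:4]c1ccccc1.COC(=O)OC[C:3]#[CH:8]>>COC(=O)OC[c:3]1[n:4](-c2ccccc2)[n:1][c:2](Cl)[cH:8]1`: C2-C8 and N4-C3, and none has to be broken.

The step drawn here, read from left to right, is a 1,3-dipolar cycloaddition of a nitrile imine to an alkyne.

The left-hand partner, `Cl[C:2]#[N+:1][N-:4]c1ccccc1`, is the nitrile imine, a chain of C2, N1 and N4 with a triple bond between C2 and N1 and a single bond between N1 and N4. N1 carries the formal positive charge and N4 the formal negative charge. C2 carries a chlorine atom, and N4 carries a phenyl ring. The other partner, `[CH:8]#[C:3]COC(=O)OC`, is the methyl carbonate of propargyl alcohol, and its triple bond runs between C3 and C8. C8 is the alkyne end and carries one hydrogen. C3 carries a methylene group, and that methylene group is bound to an oxygen of the carbonate. The product, `COC(=O)OC[c:3]1[cH:8][c:2](Cl)[n:1][n:4]1-c1ccccc1`, is a pyrazole: a five-membered ring of C3, N4, N1, C2 and C8, with its two nitrogens side by side. The new bond C2-C8 joins the chlorine-bearing carbon to the alkyne end that holds the hydrogen. The new bond N4-C3 joins the phenyl-bearing nitrogen to the carbon that holds the methylene group. C2-N1 and C8-C3, triple bonds on the left, are ring bonds on the right, and the product carries no formal charge.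

All energies are electronic energies in the gas phase; by reaction energy is meant the difference between the separate, relaxed molecules of the two sides; the two levels differ in how the energy is computed, not in the structures: the geometries are those of B3LYP-D3(BJ)/def2-SVP.

This step's reaction energy reads -115.2 kcal/mol at M06-2X/def2-TZVP and -119.7 kcal/mol at ωB97M-V/def2-TZVP; that is a shift of -4.5 kcal/mol.

For this class (384 counted steps), the same change of level shifts the reaction energy by -4.0 kcal/mol in the median, by -5.1 kcal/mol to -3.1 kcal/mol in eight of ten; among those counted, this step lies inside that span.

With a further step of this class in hand, the class's rule gives that step's reaction energy at ωB97M-V/def2-TZVP as the one at M06-2X/def2-TZVP less 4.0 kcal/mol; 1.1 kcal/mol is the margin, that span's farthest reach from its median; it is the shift's spread that the margin measures: how near either level comes to the true value is another matter.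

This step by the rule: -115.2 kcal/mol less 4.0 kcal/mol comes to -119.2 kcal/mol; the value computed at ωB97M-V/def2-TZVP is -119.7 kcal/mol, a gap of 0.5 kcal/mol, inside the margin.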